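`[CH2:2]=[O+:4][O-:6].COC(=O)[C:3]1=[CH:9]CCC1=O`

The bonds that have to be made are C2-C9 and O6-C3, in the reaction `[CH2:2]=[O+:4][O-:6].COC(=O)[C:3]1=[CH:9]CCC1=O>>COC(=O)[C@:3]12C(=O)CC[C@H:9]1[CH2:2][O:4][O:6]2`. In the same step C2-O4 drops to a single bond, and C9-C3 drops to a single bond. Nothing is drawn as broken outright: C2 stays joined to O4, and C9 stays joined to C3. The step drawn here, read from left to right, is a 1,3-dipolar cycloaddition of a carbonyl oxide to an alkene.

Take the two partners in turn. In `[CH2:2]=[O+:4][O-:6]` the chain runs from C2 through O4 to O6, with C2 doubly bonded to O4, the positive formal charge on O4 and the negative one on O6. C2 and O6 are the two ends of that chain, and these are the atoms that take up the new bonds. The other partner, `COC(=O)[C:3]1=[CH:9]CCC1=O`, is a ring ketone with five ring atoms. In it C3 carries the ester group and stands next to the ring ketone carbon, and C9 carries one hydrogen. The two ends of C9-C3 are therefore unlike. In the product `COC(=O)[C@:3]12C(=O)CC[C@H:9]1[CH2:2][O:4][O:6]2` the chain of C2, O4 and O6 bridges C9 and C3, so a new ring closes onto the old one. C3 now has four bonds to heavy atoms: O6, C9, the ester carbon and the ring ketone carbon. C9 bears C2 and its one hydrogen.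

What remains open is how energy and bonding run between these two structures. Unless something else is named, an energy here is an electronic energy at B3LYP-D3(BJ)/def2-SVP in the gas phase, and a barrier is counted from the complex of the two partners. Bond orders are Wiberg bond orders in the IAO basis.

Two pairs of atoms carry the account: C2 with C9, and O6 with C3. At 2% of the stretch of the path in which the bonds change the electronic energy at B3LYP-D3(BJ)/def2-SVP in the gas phase is 0.6 kcal/mol above the complex of the two partners, with C2-C9 at 2.63 Å (bond order 0.11), O6-C3 at 2.56 Å (0.07).

Where does the transition state lie? The transition state lies at 22% of the stretch of the path in which the bonds change.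

How far have the bond changes come at that transition state? Judged by how far the bond changes have come at the transition state, 16% on average (under 40% early, over 60% late), the transition state is early; the per cent of the stretch says where it lies on the way, which is another measure.

How high is the barrier? The climb comes out as a barrier in electronic energy above the complex of the two partners at B3LYP-D3(BJ)/def2-SVP in the gas phase that comes to 1.2 kcal/mol. Right beside it stands a barrier in electronic energy above the complex of the two partners at ωB97M-V/def2-TZVP//B3LYP-D3(BJ)/def2-SVP in the gas phase that comes to 2.9 kcal/mol.

The transition state has the s-cis shape: the non-reacting exocyclic carbonyl group on C3 has its oxygen on the same side of its bond to C3 as the double bond C9-C3. Along the path the bonds change in one stage.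

The same two pairs, C2 with C9 and O6 with C3, are the ones to read again. At 97% of the stretch of the path in which the bonds change the electronic energy at B3LYP-D3(BJ)/def2-SVP in the gas phase is 41.3 kcal/mol below the complex of the two partners, with C2-C9 at 1.56 Å (bond order 0.96), O6-C3 at 1.56 Å (0.85). At 97% of that stretch the path is not yet at its end: the energy there lies 9.3 kcal/mol above the minimum at the product end of the path. The calculation gives a -50.6 kcal/mol reaction energy in electronic energy between the minima at the two ends of the path at B3LYP-D3(BJ)/def2-SVP in the gas phase.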